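`C1CC1[C:7](C1CC1)=[S+:9][O-:1].FC(F)(F)[C:6]#[C:2]C(F)(F)F`

Let us start at the board with what sits on the reacting atoms. Each of our four molecules has a carbon, C7, double-bonded to a sulfur, S9, and that sulfur carries an oxygen, O1, drawn with a negative charge against the positive charge on S9. C7 carries the groups that we vary from member to member. The partner in all four reactions is `FC(F)(F)[C:6]#[C:2]C(F)(F)F`, whose two alkyne carbons, C6 and C2, each carry a trifluoromethyl group.

We write the four starting molecules in turn: `[O-][S+]=C(C1CC1)C1CC1` for the cyclopropyl member, `COCC(COC)=[S+][O-]` for the methoxymethyl member, `N#CCC(CC#N)=[S+][O-]` for the cyanomethyl member and `CC(C)=[S+][O-]` for the methyl member. With labels on the reacting atoms, the cyclopropyl case looks like this on the board: `C1CC1[C:7](C1CC1)=[S+:9][O-:1].FC(F)(F)[C:6]#[C:2]C(F)(F)F>>FC(F)(F)[C:6]1=[C:2](C(F)(F)F)[O:1][S:9][C:7]1(C1CC1)C1CC1`.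

What has to happen is the same each time. Two bonds form, C7-C6 and O1-C2. C7-S9 drops to a single bond, and C6-C2 drops to a double bond. At the transition state the reacting atoms form a ring of five atoms. A product such as `COC[C:7]1(COC)[S:9][O:1][C:2](C(F)(F)F)=[C:6]1C(F)(F)F` is drawn with C7, C6, C2, O1 and S9 joined in a five-membered ring.

Now we sort the groups by what is attached to C7. In the methyl and cyclopropyl members C7 carries plain hydrocarbon groups, and in the cyclopropyl member a ring carbon is the atom bound to C7. In the methoxymethyl and cyanomethyl members a methylene stands on C7, with an ether oxygen one carbon out in one case and a cyano group one carbon out in the other. In all four, the varied groups are attached directly to an atom of the new ring.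

What would one expect from these drawings alone? The forecaster reasoned that the two trifluoromethyl groups would make the alkyne strongly electron-poor. It reasoned that the main orbital interaction would run from the filled frontier orbital of the C7-S9-O1 unit into the empty orbital of the alkyne. A group that pushes density onto C7 should lower the barrier, and a group that pulls density away should raise it. The forecaster judged that the cyclopropyl groups would be the best donors, and that their bent ring bonds would feed density into that unit. Methyl should come next as a mild donor. The methoxymethyl group should act as a weak inductive acceptor through its spacer, and it would nudge the barrier above that of methyl. The cyano group should drain density from C7 through the same spacer, and that would weaken the interaction with the alkyne. The forecaster expected that the barriers would rise from the cyclopropyl member through the methyl and methoxymethyl members to the cyanomethyl member.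

Now we need energies, and a convention for them: what follows is electronic energy at ωB97M-V/def2-TZVP on geometries from B3LYP-D3(BJ)/def2-SVP in the gas phase wherever nothing else is named, with each barrier counted from the separated molecules. On the heights of the four barriers, the blind forecast that the barriers would rise in the order the cyclopropyl member, the methyl member, the methoxymethyl member and the cyanomethyl member does not hold: in rising order of the barrier in electronic energy above the separated molecules at ωB97M-V/def2-TZVP//B3LYP-D3(BJ)/def2-SVP in the gas phase: the methoxymethyl member, 12.2 kcal/mol, and the cyclopropyl member, 13.0 kcal/mol, about the same; the methyl member, 14.7 kcal/mol; the cyanomethyl member, 17.3 kcal/mol. Across the members the calculation gives a range of 5.1 kcal/mol between the lowest and the highest value of the barrier in electronic energy above the separated molecules at ωB97M-V/def2-TZVP//B3LYP-D3(BJ)/def2-SVP in the gas phase in the series.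

Does the reaction energy go along with the barrier here? In rising order of the reaction energy in electronic energy between the separate, relaxed molecules of the two sides at ωB97M-V/def2-TZVP//B3LYP-D3(BJ)/def2-SVP in the gas phase: the methoxymethyl member, -60.9 kcal/mol; the cyanomethyl member, -56.7 kcal/mol; the cyclopropyl member, -54.9 kcal/mol, and the methyl member, -54.4 kcal/mol, about the same. Among the four members, in two of the four pairs that differ in both, the lower barrier in electronic energy above the separated molecules at ωB97M-V/def2-TZVP//B3LYP-D3(BJ)/def2-SVP in the gas phase goes with the lower reaction energy between the separate, relaxed molecules of the two sides, in the other two with the higher: the two do not go one way together; in one further pair the barrier differs though the reaction energy does not.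

Now the geometry of the saddle point. Does the C7-C6 distance there go along with the barrier? In rising order of the length of C7-C6 at the transition state: the cyanomethyl member, 2.37 Å; the methyl member, 2.44 Å, and the methoxymethyl member, 2.45 Å, about the same; the cyclopropyl member, 2.67 Å. Among the four members, in every pair that differs in both, the lower barrier in electronic energy above the separated molecules at ωB97M-V/def2-TZVP//B3LYP-D3(BJ)/def2-SVP in the gas phase goes with the longer C7-C6 distance at the transition state; in one further pair the barrier differs though that distance does not.

We turn to the other forming bond, O1-C2, at the same point. The optimised structures have an O1-C2 distance of 1.83 Å at the transition state of the cyclopropyl member and an O1-C2 distance of 1.96 Å at the transition state of the methyl member. Next to these come an O1-C2 distance of 1.99 Å at the transition state of the methoxymethyl member and an O1-C2 distance of 2.03 Å at the transition state of the cyanomethyl member. Among the four members, in every pair that differs in both, the lower barrier in electronic energy above the separated molecules at ωB97M-V/def2-TZVP//B3LYP-D3(BJ)/def2-SVP in the gas phase goes with the shorter O1-C2 distance at the transition state; in one further pair the barrier differs though that distance does not.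

For the progress of the bonds we need one more convention: by bond order is meant the Wiberg bond order in the IAO basis, by charge the IAO charge, at B3LYP-D3(BJ)/def2-SVP. The transition state is early in all four members. How far have the two new bonds come? On average the two forming bonds stand at 28% of their change in bond order at the transition state of the cyclopropyl member, and on average the two forming bonds stand at 26% of their change in bond order at the transition state of the methoxymethyl member. In the same way, on average the two forming bonds stand at 28% of their change in bond order at the transition state of the cyanomethyl member, and on average the two forming bonds stand at 29% of their change in bond order at the transition state of the methyl member.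

How evenly do the two forming bonds share that change? In rising order of the synchronicity at the transition state: the cyclopropyl member, 0.59; the methyl member, 0.85, and the methoxymethyl member, 0.87, about the same; the cyanomethyl member, 0.97. Two members have a fact of their own on this point. O1-C2 is further along than C7-C6 at the transition state of the cyclopropyl member, and at the transition state of the cyanomethyl member, O1-C2 and C7-C6 are about equally far along.

We can also compare the members at one atom, C6, the alkyne carbon bonded to C7 in every product. For that atom the calculation has C6 with a charge of -0.23 e at the transition state of the cyclopropyl member and C6 with a charge of -0.17 e at the transition state of the methoxymethyl member. The remaining two members show C6 with a charge of -0.17 e at the transition state of the methyl member and C6 with a charge of -0.15 e at the transition state of the cyanomethyl member.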